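You have one molecule on the left of this step, and your task is to read the groups on its reacting atoms from the drawing: `C/[C:4](=[C:5](\N)[C:6](=O)O)[N:8](N)N>>C[C:4]#[C:5]N.N[N:8](N)[C:6](=O)O`.

A class here gathers steps in which the same bonds change; in this step a carbon-nitrogen bond forms, a carbon-carbon bond breaks, a carbon-nitrogen bond breaks and a carbon-carbon double bond becomes a triple bond; its fellow members are steps that start from one molecule, from a public data set, recomputed here. In the steps of one class the same bonds change and the same ones share an atom; the members have at most 10 non-hydrogen atoms.

What sits on C4? A methyl group and N8, and N8 bears two amino groups, which places it in the middle of a chain of three nitrogens. And on C5? An amino group and C6, the carbon of a carboxylic acid group, with its carbonyl oxygen and its hydroxyl group. A double bond joins C4 and C5. It is drawn with the methyl group and the amino group of C5 on one side, and N8 and C6 on the other.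

Which atoms take part in the change? Four of them: N8, C4, C5 and C6. Compare the two sides of the reaction and you can read off each change. N8 starts on C4 and ends on C6, so N8-C4 breaks and N8-C6 forms. C6 is attached to C5 on the left and stands apart from it on the right, so C6-C5 breaks. C4 and C5 each give up a substituent, and C5-C4 rises to a triple bond. At the saddle point, N8, C4, C5 and C6 form a ring of four atoms.

How many molecules come out? Two: `C[C:4]#[C:5]N`, where the new triple bond joins C4, bearing the methyl group, to C5, bearing the amino group, and `N[N:8](N)[C:6](=O)O`, where the acid carbon C6 now stands on N8, next to its two amino groups.

Electronic energies in the gas phase, barriers from the minimum at the reactant end of the path; both levels on geometries from B3LYP-D3(BJ)/def2-SVP. -2.8 kcal/mol: by so much this step's barrier moves from B3LYP-D3(BJ)/def2-SVP, 76.5 kcal/mol, to ωB97M-V/def2-TZVP, 73.7 kcal/mol. The 56 steps of its class computed alike show +0.5 kcal/mol in the median for that change, eight of ten between -3.4 kcal/mol and +5.5 kcal/mol: this step lies inside that span. In the median the class hardly moves, by +0.5 kcal/mol: what matters is the allowance; the barrier at ωB97M-V/def2-TZVP of a next step computed alike is estimated by its barrier at B3LYP-D3(BJ)/def2-SVP with the class's median added, give or take 5.0 kcal/mol: eight of ten or more of the counted steps lay inside. Left as it stands, this step's 76.5 kcal/mol at B3LYP-D3(BJ)/def2-SVP lies 2.8 kcal/mol from its barrier at ωB97M-V/def2-TZVP; adding the median gives 77.0 kcal/mol and leaves 3.3 kcal/mol: within the allowance; on this step the median added makes the miss larger, not smaller. This step belongs to the 56 steps counted.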